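`C[C:9]1=[C:3](F)[CH2:6][N:5]=[N:4][CH2:1]1>>C[C:9]([C:3](F)=[CH2:6])=[CH2:1].[N:5]#[N:4]`

`C[C:9]1=[C:3](c2ccccc2Cl)[CH2:6][N:5]=[N:4][CH2:1]1>>C[C:9]([C:3](c1ccccc1Cl)=[CH2:6])=[CH2:1].[N:5]#[N:4]`

Taken from left to right as drawn, the one reaction is a retro-Diels-Alder loss of dinitrogen from a 3,6-dihydropyridazine to a diene and so is the other.

The fluoro member and the 2-chlorophenyl member share one skeleton: a six-membered ring with two adjacent nitrogen atoms, two methylene carbons and a methyl group on a doubly bonded ring carbon. On the left-hand side of each reaction stands this single ring molecule, with N4 bonded to C1, N5 bonded to C6, and C1 and C6 bonded in turn to C9 and C3, the two carbons of the ring's carbon-carbon double bond. On the right-hand side stand two molecules: dinitrogen, made of N4 and N5, and an open-chain diene with the carbon chain C1, C9, C3, C6. In both reactions C6-N5 breaks and C1-N4 breaks. C6-C3 rises to a double bond, C9-C1 rises to a double bond, C3-C9 drops to a single bond, and N4-N5, drawn double on the left-hand side, is a triple bond on the right-hand side. The one group changed between the members stands on C3: a fluorine atom in the fluoro member, and in the 2-chlorophenyl member a 2-chlorophenyl group, joined through the phenyl carbon next to the chlorine-bearing one. On both sides this group sits on C3, an atom of C6-C3 and C3-C9, and next to C6, an atom of the broken bond C6-N5; C1-N4 lies further off.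

At neither level is a structure relaxed again: reactants and products stand as optimised at B3LYP-D3(BJ)/def2-SVP; the four reaction energies are electronic energies, computed for the gas phase; lower means further towards the negative; at 1.0 kcal/mol or less apart, two reaction energies are too close to call; a reaction energy is, for both members, the difference between the separate, relaxed molecules of the two sides, left-hand side subtracted from right-hand side.

For the reaction energy at M06-2X/def2-TZVP the calculation returns -39.9 kcal/mol for the fluoro member and -35.3 kcal/mol for the 2-chlorophenyl member, so that the fluoro member lies 4.6 kcal/mol lower.

At ωB97M-V/def2-TZVP the fluoro member shows a reaction energy of -38.9 kcal/mol, the 2-chlorophenyl member one of -34.4 kcal/mol: the fluoro member is lower in reaction energy by 4.5 kcal/mol.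

The difference, the 2-chlorophenyl member's reaction energy less the fluoro member's, is itself a reaction energy: that of a formal exchange, the 2-chlorophenyl member's reaction run forwards and the fluoro member's run backwards.

As the level changes, the fluoro member's reaction energy shifts by +1.0 kcal/mol, the 2-chlorophenyl member's by +0.9 kcal/mol; with its sign, the difference is +4.6 kcal/mol before and +4.5 kcal/mol after the change, 0.1 kcal/mol apart.

For this class the count runs over 315 pairs, which draw on 253 reactions: this change of level shifts a reaction energy by 1.2 kcal/mol and the difference within a pair by 0.3 kcal/mol, median sizes; in eight pairs out of ten the difference changes by at most 0.6 kcal/mol; ranking is possible at M06-2X/def2-TZVP for 227 pairs: at ωB97M-V/def2-TZVP the ranking comes out the same in 211, opposite in none, too close to call in 16; that count includes this pair.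

For one more pair from the class, estimate the difference at ωB97M-V/def2-TZVP by the one at M06-2X/def2-TZVP; eight times out of ten the two lie within 0.6 kcal/mol; the ranking is kept in 211 of 227 ranked pairs; the 0.3 kcal/mol of a difference compares with 1.2 kcal/mol for a reaction energy on its own: at least double; the accuracy of either level is not what these counts test.

The rule, applied to this pair, misses by 0.1 kcal/mol, within the 0.6 kcal/mol allowed; and the fluoro member keeps the lower reaction energy from M06-2X/def2-TZVP to ωB97M-V/def2-TZVP.

How often such an estimate holds was counted on some computed cases of the class; for further cases it may hold less often.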